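Notes for later, starting at the reactant end of the path, where no bond has begun to change: the whole step as drawn is `C[C:9](=[O:4])[N:1](C1CC1)[SiH3:3]>>C/[C:9]([O:4][SiH3:3])=[N:1]\C1CC1`. Read the left side atom by atom. C9 is a carbonyl carbon: it carries a methyl group, a double bond to O4 and a single bond to N1, so the left molecule is an amide, an acetamide in fact. N1 is the amide nitrogen and it has three neighbours: C9, the silicon Si3, and one carbon of a cyclopropyl group. There is no hydrogen on N1. Si3 has N1 and three hydrogens and nothing else, so this is an unsubstituted silyl group. O4 has C9 as its only neighbour on this side. The cyclopropyl ring is a ring of three carbons, and it is drawn intact on both sides of the arrow.

Now the right side. C9 carries the methyl group again, but here it has a single bond to O4 and a double bond to N1. O4 carries Si3. N1 has C9 and the cyclopropyl group as its neighbours. So the right molecule is a silyl imidate, an isomer of the left one: the same atoms, connected differently.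

As drawn, from left to right, this step is a 1,3-shift of a silyl group from nitrogen to oxygen.

Bond by bond, then. Si3-O4 forms. Si3-N1 breaks. One bond forms and one breaks, and both of them end at Si3, which changes partner between N1 and O4, the two ends of the three-atom chain that runs through C9. The drawing shows a change along that chain as well: N1-C9 rises to a double bond, and C9-O4 drops to a single bond. C9 keeps the same three neighbours on both sides: the methyl carbon, N1 and O4. The groups at the reacting atoms, as drawn, are these: the cyclopropyl group on N1, the methyl group on C9, and the three hydrogens on Si3. Each of them stays on its atom from left to right, and none of their bonds is among those that form or break. No atom bears a formal charge on either side.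

How far a bond has come means the share that it has made of its change in Wiberg bond order between the path's two ends; energies are electronic, at B3LYP-D3(BJ)/def2-SVP, in the gas phase, counted from the minimum at the reactant end of the path. This step's barrier is 11.1 kcal/mol and its reaction energy +0.8 kcal/mol. At the saddle point Si3-O4 measures 1.93 Å (bond order 0.45) and Si3-N1 measures 2.02 Å (bond order 0.48). There the two forming and breaking bonds have come 50% of their way on the mean; in its class, 162 steps computed alike, the median is 52% and eight of ten lie between 48% and 54%: this step lies inside that span. Up to a reaction energy of +4.6 kcal/mol, their median, these steps make up the less uphill half, with saddle points at a median of 50%; the other half at 53%: 3 points apart, the less uphill half the less far along, but step by step the tie is weak (a correlation of +0.47 between reaction energy and progress; under +0.50): in this class the two halves do not part clearly; this step is of the less uphill half. Beside two other classes computed alike, from the most downhill on, each with its median reaction energy and the median of how far the bonds have come at its saddle points: an addition of a singlet carbene to an alkene (cyclopropanation), 40 steps: -47.4 kcal/mol, 34%; a Wolff rearrangement, 106 steps: -23.2 kcal/mol, 40%; this step's class, 162 steps: +4.6 kcal/mol, 52%. In this step's class the bonds have come within 4 points of the class's median in eight of ten or more of the steps: so much to allow for on a next step of the class. At the more reliable ωB97M-V/def2-TZVP the median reaction energy for the Wolff rearrangement would be about -33 kcal/mol in place of -23.2 kcal/mol.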